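Let us start with what the forecaster could see: the structures, the bonds that change, the level, the medium and the question asked. It could see no number of the calculation. You have the same drawing in front of you: `[CH2:8]=[O+:5][O-:6].C1CC([CH:2]=[CH2:1])C1>>C1CC([C@H:2]2[CH2:8][O:5][O:6][CH2:1]2)C1`. As drawn, from left to right, this step is a 1,3-dipolar cycloaddition of a carbonyl oxide to an alkene. Partner A is `[CH2:8]=[O+:5][O-:6]`, which bears O5, O6 and C8, and partner B is `[CH2:1]=[CH:2]C1CCC1`, which bears C1 and C2.

What can you read off the drawing? The new bonds are C8-C2 and O6-C1. C8-O5 and C2-C1 each drop to a single bond. The product carries a five-membered ring with two neighbouring oxygens, and the cyclobutyl ring is attached to it.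

What would a forecaster make of that? The forecaster reasoned that a highly polarised and weakly bound dipole would be extremely reactive toward an ordinary alkene, and it expected a small barrier. The forecaster expected an early transition state with both new bonds still long, because it judged the dipole very reactive and the step strongly exothermic. It reasoned that O6-C1 should be somewhat more advanced, because the terminal oxygen would carry the nucleophilic charge and the terminal alkene carbon would be the most accessible site. C8-C2 should lag and stay the longer of the two. It guessed one figure for the barrier and one length for each forming bond.

What does the calculation say? Begin at the saddle point with the carbon-carbon contact. The optimised structure has C8-C2 measuring 2.45 Å at the transition state. The forecast of 2.35 Å for C8-C2 is 0.10 Å shorter than the calculated value and counts as a hit. Where does this bond end up? The path closes on C8-C2 measuring 1.54 Å at the product end of the path.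

The oxygen-carbon contact comes next. At the saddle point you find O6-C1 measuring 2.42 Å at the transition state. The forecast of 2.15 Å for O6-C1 is 0.27 Å shorter than the calculated value. The ring closes with O6-C1 measuring 1.42 Å at the product end of the path.

Turn now to bond orders: the bond orders are of Wiberg's kind, in the IAO basis and the charges are IAO charges, at B3LYP-D3(BJ)/def2-SVP. The saddle point shows a bond order of 0.20 for C8-C2 at the transition state and a bond order of 0.19 for O6-C1. The two old double bonds stand at a bond order of 1.43 for C8-O5 and a bond order of 1.72 for C2-C1. C8-C2 has covered 17% of the way to its product bond order, and O6-C1 has covered 15% of the way to its product bond order. On average the two forming bonds stand at 16% of their change in bond order.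

How does the transition state look, then? Concerning its position on the path, the blind forecast that the transition state would be early holds: the transition state is early. At the transition state, C8-C2 and O6-C1 are about equally far along. And charge between the partners? Partner A has taken up 0.06 e of charge at the transition state, and partner B has given up 0.06 e of charge at the transition state.

Now the energies. Unless something else is named, an energy here is an electronic energy with zero-point energy at ωB97M-V/def2-TZVP on geometries from B3LYP-D3(BJ)/def2-SVP in the gas phase, and a barrier is counted from the complex of the two partners. What does it cost to bend each partner into its saddle-point shape? The electronic distortion energy of partner B at B3LYP-D3(BJ)/def2-SVP in the gas phase, 2.0 kcal/mol, is smaller than that of partner A, 3.2 kcal/mol. Next comes an electronic interaction energy of -10.5 kcal/mol between the two distorted partners at the transition state at B3LYP-D3(BJ)/def2-SVP in the gas phase. How much does the whole step release? Over the full path the calculation gives a reaction energy of -61.6 kcal/mol in electronic energy with zero-point energy between the minima at the two ends of the path at ωB97M-V/def2-TZVP//B3LYP-D3(BJ)/def2-SVP in the gas phase.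

And the climb itself? The step has a barrier of 3.0 kcal/mol in electronic energy with zero-point energy above the complex of the two partners at ωB97M-V/def2-TZVP//B3LYP-D3(BJ)/def2-SVP in the gas phase. The blind forecast of 4.5 kcal/mol for the barrier in electronic energy with zero-point energy above the complex of the two partners at ωB97M-V/def2-TZVP//B3LYP-D3(BJ)/def2-SVP in the gas phase lies 1.5 kcal/mol over the calculated value and counts as a hit.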